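I start from the drawing. `COc1cccc(C[S@H+:4][SiH2-:9])c1>>COc1cccc(C[S:4][SiH3:9])c1` I read the left side atom by atom. S4 carries three things: a methylene group, H4 and Si9. The methylene group links S4 to a benzene ring, and a methoxy group stands meta to it on that ring. S4 bears a formal plus charge. Si9 bears a formal minus charge and two further hydrogens. Now the right side. S4 carries no formal charge there, and neither does Si9, which holds three hydrogens, the former H4 among them. The S4-H4 bond breaks. The Si9-H4 bond forms.

As drawn, from left to right, this step is a shift of a hydrogen from sulfur to silicon in the Lewis adduct of a silylene with a single thiol molecule, the second half of the insertion into the S-H bond, computed in the gas phase.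

I write my questions down. How high is the saddle point on this path? When I swap one kind of energy for the next, where does the barrier land? And where does the step end? I take them in that order.

I fix my convention now. The setting, unless another is named: electronic energy, ωB97M-V/def2-TZVP//B3LYP-D3(BJ)/def2-SVP, the gas phase, with a barrier measured from the reactant at its lowest located minimum.

I begin with the bare number. The calculation finds a 19.1 kcal/mol barrier in electronic energy above the reactant at its lowest located minimum at ωB97M-V/def2-TZVP//B3LYP-D3(BJ)/def2-SVP in the gas phase.

Next I put in the zero-point energy. That brings me to a 16.9 kcal/mol barrier in electronic energy with zero-point energy above the reactant at its lowest located minimum at ωB97M-V/def2-TZVP//B3LYP-D3(BJ)/def2-SVP in the gas phase. I note the shift as well. At B3LYP-D3(BJ)/def2-SVP in the gas phase, electronic energy with zero-point energy in place of electronic energy lowers the barrier, counted from the reactant at its lowest located minimum, by 2.2 kcal/mol.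

Enthalpy is my next stop. The enthalpy of activation is the heat content of the saddle point minus the heat content of the reactant, with vibrational and thermal terms counted on top of the electronic energy. For this step I write down a 16.7 kcal/mol barrier in enthalpy above the reactant at its lowest located minimum at ωB97M-V/def2-TZVP//B3LYP-D3(BJ)/def2-SVP in the gas phase. I record its shift too. At B3LYP-D3(BJ)/def2-SVP in the gas phase, enthalpy in place of electronic energy lowers the barrier, counted from the reactant at its lowest located minimum, by 2.4 kcal/mol.

Now I move to free energy, with every mode treated as harmonic. Here I have a 16.9 kcal/mol barrier in free energy (harmonic, 1 atm) above the reactant at its lowest located minimum at ωB97M-V/def2-TZVP//B3LYP-D3(BJ)/def2-SVP in the gas phase.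

I change the treatment of the low modes. This step then carries a 16.9 kcal/mol barrier in free energy (low modes after Grimme, 1 atm) above the reactant at its lowest located minimum at ωB97M-V/def2-TZVP//B3LYP-D3(BJ)/def2-SVP in the gas phase.

The standard state comes next, and I go back to harmonic modes. The entry is a 16.9 kcal/mol barrier in free energy (harmonic, 1 M) above the reactant at its lowest located minimum at ωB97M-V/def2-TZVP//B3LYP-D3(BJ)/def2-SVP in the gas phase. I keep that standard state and change the low modes once again. That gives a 16.9 kcal/mol barrier in free energy (low modes after Grimme, 1 M) above the reactant at its lowest located minimum at ωB97M-V/def2-TZVP//B3LYP-D3(BJ)/def2-SVP in the gas phase.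

Now I go to the end of the path. The step has a reaction energy of -47.3 kcal/mol in electronic energy between the minima at the two ends of the path at ωB97M-V/def2-TZVP//B3LYP-D3(BJ)/def2-SVP in the gas phase. It also has a reaction energy of -45.8 kcal/mol in electronic energy between the minima at the two ends of the path at B3LYP-D3(BJ)/def2-SVP in the gas phase.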